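How does an open chain with a ketene at one end become a ring, and what does the step cost?

Let us take it slowly, beginning at the reactant end of the path with the open chain, `O=[N+]([O-])/[CH:2]=[CH:4]/[CH:3]=[CH:6]\[CH:9]=[C:5]=O`. Its six carbons run C2, C4, C3, C6, C9, C5. C2 carries the nitro group and a double bond to C4. C3 has a double bond to C6. C9 has a double bond to C5, and C5 has a second double bond, to oxygen: that is the ketene end. Count the atoms between C2 and C5 along the chain: C4, C3, C6 and C9, four of them.

The change as drawn is `O=[N+]([O-])/[CH:2]=[CH:4]/[CH:3]=[CH:6]\[CH:9]=[C:5]=O>>O=[N+]([O-])[C@H:2]1[C:5](=O)[CH:9]=[CH:6][CH:3]=[CH:4]1`. The step drawn here, read from left to right, is a six-electron ring closure of a dienylketene to a cyclohexa-2,4-dienone.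

The product has a six-membered ring. Reading the two sides against each other, C5-C2 forms and closes that ring. C9-C6 and C3-C4 each rise to a double bond. C5-C9, C6-C3 and C4-C2 each drop to a single bond. The nitro group stays on C2 on both sides, and the oxygen stays on C5. C2 ends up as a ring carbon bearing a hydrogen and the nitro group, and C5 as a ring carbonyl carbon.

Two conventions come before any number. Barriers are counted from the minimum at the reactant end of the path; unless something else is named they are given in electronic energy, in the gas phase, at B3LYP-D3(BJ)/def2-SVP. Bond orders are Wiberg bond orders in the IAO basis.

Look at the pair C5 and C2, the atoms of the new bond. At 24% of the stretch of the path in which the bonds change the electronic energy at B3LYP-D3(BJ)/def2-SVP in the gas phase is 6.3 kcal/mol above the minimum at the reactant end of the path, with C5-C2 at 2.36 Å (bond order 0.16).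

Where does the transition state lie? The transition state lies at 35% of the stretch of the path in which the bonds change.

And how far have the bond changes come there? Judged by how far the bond changes have come, the transition state is early.

How high is that point? The climb comes out as a barrier in electronic energy above the minimum at the reactant end of the path at B3LYP-D3(BJ)/def2-SVP in the gas phase that comes to 6.9 kcal/mol. Beside it stands a barrier in electronic energy above the minimum at the reactant end of the path at ωB97M-V/def2-TZVP//B3LYP-D3(BJ)/def2-SVP in the gas phase that comes to 9.5 kcal/mol.

Does the path break into parts? The path has a single stage.

Where on the stretch does C5-C2 reach its midpoint? C5-C2 is half changed at 53% of the stretch of the path in which the bonds change.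

Turn then to C5 and C2 once more. At 98% of the stretch of the path in which the bonds change the electronic energy at B3LYP-D3(BJ)/def2-SVP in the gas phase is 14.5 kcal/mol below the minimum at the reactant end of the path, with C5-C2 at 1.64 Å (bond order 0.86). At 98% of that stretch the path is not yet at its end: the energy there lies 5.7 kcal/mol above the minimum at the product end of the path. The calculation gives a reaction energy of -20.2 kcal/mol in electronic energy between the minima at the two ends of the path at B3LYP-D3(BJ)/def2-SVP in the gas phase.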